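We begin with the ring of atoms in which the bonds change, and for that we put the whole reaction on the board: `C=CC[N+:5](=[CH2:3])[O-:7].N#C/[CH:4]=[CH:1]/C#N>>C=CC[N:5]1[CH2:3][C@H:4](C#N)[C@@H:1](C#N)[O:7]1`. At the saddle point the reacting atoms form a ring of five: C3, N5, O7, C1 and C4. The step drawn here, read from left to right, is a 1,3-dipolar cycloaddition of a nitrone to an alkene.

Let us read the structures slowly. On the left, N5 carries the positive charge and an allyl group. It is double-bonded to the methylene carbon C3 and single-bonded to O7, which carries the negative charge. In the other molecule, C4 and C1 share a double bond, and each of these two carbons bears a cyano group. On the right, C3-C4 forms and O7-C1 forms. C3-N5 drops to a single bond, and C4-C1 drops to a single bond as well.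

We take the geometries from B3LYP-D3(BJ)/def2-SVP in gas phase. The saddle point and the minima on both sides are optimised there, and every other level is a single point on those geometries. How high is the saddle point at the geometry's own level? What do the other levels give? How far does each stand from the geometry's own level?

Unless something else is named, an energy here is an electronic energy at B3LYP-D3(BJ)/def2-SVP in the gas phase and a barrier is counted from the separated molecules. For the saddle point, the calculation finds a 0.4 kcal/mol barrier at B3LYP-D3(BJ)/def2-SVP in the gas phase, in electronic energy, above the separated molecules. A second way of counting gives a 10.9 kcal/mol barrier at B3LYP-D3(BJ)/def2-SVP in the gas phase, in electronic energy, above the complex of the two partners. Counted from the complex of the two partners the barrier in electronic energy at B3LYP-D3(BJ)/def2-SVP in the gas phase is 10.5 kcal/mol higher than counted from the separated molecules. One caution: in a basis of this size each partner borrows the other's basis functions once the two are close, which lowers the complex and the transition state by a few kcal/mol against the separated molecules (basis-set superposition).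

What do the single points say about the saddle point? One of them yields a 7.6 kcal/mol barrier at B3LYP/6-31G(d)//B3LYP-D3(BJ)/def2-SVP in the gas phase, in electronic energy, above the separated molecules. The remaining one yields a 5.4 kcal/mol barrier at B3LYP-D3(BJ)/def2-TZVP//B3LYP-D3(BJ)/def2-SVP in the gas phase, in electronic energy, above the separated molecules.

How much energy separates the product from the two starting molecules? We write down a reaction energy of -26.5 kcal/mol at B3LYP-D3(BJ)/def2-SVP in the gas phase, in electronic energy, between the separate, relaxed molecules of the two sides. Beside it goes a reaction energy of -21.4 kcal/mol at B3LYP/6-31G(d)//B3LYP-D3(BJ)/def2-SVP in the gas phase, in electronic energy, between the separate, relaxed molecules of the two sides. The third entry on the board is a reaction energy of -20.5 kcal/mol at B3LYP-D3(BJ)/def2-TZVP//B3LYP-D3(BJ)/def2-SVP in the gas phase, in electronic energy, between the separate, relaxed molecules of the two sides.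

That leaves the distance of each single-point barrier from the barrier we started with, and we keep the levels in the same order. To begin, set against B3LYP-D3(BJ)/def2-SVP, B3LYP/6-31G(d)//B3LYP-D3(BJ)/def2-SVP raises the barrier, counted from the separated molecules, by 7.2 kcal/mol; both barriers are in electronic energy in the gas phase. Then, set against B3LYP-D3(BJ)/def2-SVP, B3LYP-D3(BJ)/def2-TZVP//B3LYP-D3(BJ)/def2-SVP raises the barrier, counted from the separated molecules, by 5.0 kcal/mol; both barriers are in electronic energy in the gas phase. Outside that comparison, ωB97M-V/def2-TZVP, which benchmarks usually find more accurate, gives this step a barrier of 4.6 kcal/mol above the separated molecules and a reaction energy of -32.5 kcal/mol on the same geometries.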